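`CCC/[N:2]=[C:3](\C)[CH:5]=[C:4](C)[CH3:8]>>CCC[NH:2]/[C:3](C)=[CH:5]\[C:4](C)=[CH2:8]`

`C[C:4]([CH3:8])=[CH:5]/[C:3](C)=[N:2]/C(F)(F)F>>C[C:4](=[CH2:8])/[CH:5]=[C:3](/C)[NH:2]C(F)(F)F`

Each of the two reactions drawn here, read from left to right, is a [1,5] sigmatropic shift of hydrogen from a methyl group, cis to the imine carbon and facing the lone pair of nitrogen, to the nitrogen of a 1-azadiene, giving a dienamine.

The reacting skeleton is the same in the propyl member and the trifluoromethyl member: N2 is double-bonded to C3, C3 is joined to C5, and C5 is double-bonded to C4. C3 carries a methyl group and C4 carries two methyl groups; the carbon of one of these two is C8, which supplies the migrating hydrogen H8. In both reactions the H8-C8 bond breaks and the H8-N2 bond forms. In the same step C3-N2 drops to a single bond, C5-C3 rises to a double bond, C4-C5 drops to a single bond, and C8-C4 rises to a double bond. The one group that differs is the substituent on N2: a propyl group in the propyl member and a trifluoromethyl group in the trifluoromethyl member. This group is bonded directly to N2, a reacting atom that gains a bond to the former H8. Nothing else in the two reactants differs. Each product is a dienamine in which N2 bears the former H8 and the substituent, C3 keeps its methyl group, and C8 is a methylene end on C4.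

The zero of both barriers is the reactant at its lowest located minimum; gaps of 1.0 kcal/mol or less are left uncalled; each structure is the one optimised at B3LYP-D3(BJ)/def2-SVP, whatever the level of its energy; the kind of energy and the medium stay the same throughout: electronic energy, in the gas phase. At B3LYP-D3(BJ)/def2-SVP the barrier is 23.6 kcal/mol for the propyl member and 24.5 kcal/mol for the trifluoromethyl member; with 0.9 kcal/mol between the two, the barriers are too close to call. The barriers at B3LYP-D3(BJ)/def2-TZVP are 25.2 kcal/mol for the propyl member and 26.6 kcal/mol for the trifluoromethyl member; the propyl member's is the lower by 1.4 kcal/mol. Set against B3LYP-D3(BJ)/def2-SVP, B3LYP-D3(BJ)/def2-TZVP moves the propyl member's barrier by +1.6 kcal/mol and the trifluoromethyl member's by +2.1 kcal/mol; the gap, the trifluoromethyl member's barrier less the propyl member's, goes from +0.9 kcal/mol to +1.4 kcal/mol: a move of 0.5 kcal/mol. Across 188 counted pairs of 146 reactions in this class, by size, the median move is 1.7 kcal/mol for a barrier and 0.3 kcal/mol for a gap, and eight gaps of ten move by 0.9 kcal/mol or less; of the 106 pairs whose gap is called at B3LYP-D3(BJ)/def2-SVP, the order at B3LYP-D3(BJ)/def2-TZVP is the same in 96, the reverse in none and too close to call in 10; the class's count takes in this pair too. With a further pair of the class in view, the gap at B3LYP-D3(BJ)/def2-TZVP is estimated as the gap at B3LYP-D3(BJ)/def2-SVP, plus or minus 0.9 kcal/mol in eight cases of ten; against a gap's 0.3 kcal/mol, a barrier's own median move is 1.7 kcal/mol: twice as much or more; how true either level is lies outside these numbers. Here the gap moves by 0.5 kcal/mol, which is within the allowance of 0.9 kcal/mol; the order of the two is too close to call at B3LYP-D3(BJ)/def2-SVP and called at B3LYP-D3(BJ)/def2-TZVP, with the propyl member the lower.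

How often such an estimate holds was counted on some computed cases of the class; for further cases it may hold less often.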